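Let us read the bonds that change straight off the drawing: `C[CH:1]([O:4][OH:5])[CH:9](C)C>>C/[CH:1]=[O+:4]/[O-:5].C[CH2:9]C`. On the left we have one molecule, a secondary hydroperoxide whose carbinol carbon also carries a methyl group and an isopropyl group. On the right stand a carbonyl oxide and propane. C9-H5 forms, O5-H5 breaks, C1-C9 breaks, all in the same step. For the far side of the path, where the path ends, the product molecules lie side by side in one complex.

Reactant end of the path, transition state, product end: in that order, the Wiberg orders (IAO basis, at B3LYP-D3(BJ)/def2-SVP) of the bonds that change: C9-H5 0.00, 0.48, 0.93; O5-H5 0.86, 0.39, 0.02; C1-C9 0.97, 0.34, 0.01; C1-O4 0.94, 1.28, 1.53.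

H5 is the hydrogen at the outer end of the hydroperoxide group, bonded to O5 on the left and to C9 on the right. C9-H5 and O5-H5 make up 50% and 49% of the stretching of the three forming and breaking bonds in the transition state's imaginary mode (1258i cm-1): the largest shares.

The IAO charges on the named atoms, at B3LYP-D3(BJ)/def2-SVP, in e, again at the reactant end of the path, the transition state and the product end: O5 -0.37, -0.39, -0.44; H5 0.36, 0.23, 0.14; C9 -0.10, -0.24, -0.22; C1 0.11, 0.16, 0.17; O4 -0.24, -0.09, 0.05.

C9 is the methine carbon of the isopropyl group, with two methyl groups on it and C1 as its neighbour in the starting molecule. In the calculation, the largest shift toward negative charge among the named atoms on the way to the transition state is C9's: 0.14 e. O4 is the inner oxygen of the peroxide, sitting between C1 and O5, and the drawing of the carbonyl oxide puts a formal positive charge on it. We find that on the way to the transition state O4 has become more positive by 0.15 e: the largest such shift among the named atoms. Of the whole shift in charge on the named atoms the larger part lies before the transition state. Two of the changing bonds end at C9, the one to H5 and the one to C1. Reactant end of the path, transition state, product end: in that order, the sum of the Wiberg orders of the changing bonds that end at one atom: C9 (C9-H5 and C1-C9): 0.97, 0.82, 0.94, the transition state's the lowest of the three. For the climb from the hydroperoxide to the saddle point, the computed result is a barrier of 70.8 kcal/mol in electronic energy above the minimum at the reactant end of the path at ωB97M-V/def2-TZVP//B3LYP-D3(BJ)/def2-SVP in the gas phase.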